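I start with what the forecaster could see. It had the drawn structures, the list of bonds that change, and the question. It had no energy, no length, no bond order from any calculation.

The reactant is `N#C[CH2:4][O:8][CH:5]=[O:1]`. A formyl group hangs on O8, and O8 sits on a methylene carbon, C4, which also carries the cyano group. The products are three fragments: `[H][H]`, `[C-:5]#[O+:1]` and `N#C[CH:4]=[O:8]`. I go through the bonds. C5-H5 breaks. C4-H4 breaks. C5-O8 breaks. H5-H4 forms. The reacting atoms H5, C5, O8, C4 and H4 close a ring of five atoms.

Now the forecaster's reasoning. The forecaster reasoned that three breaking bonds against a single forming one should make the climb costly. It reasoned that the cyano group would ease the stretching of the bond from C4 to its hydrogen, and that it would steady the emerging carbonyl group. The forecaster thought that the departing carbon monoxide fragment would also help, so it expected a barrier somewhat reduced by these effects. On geometry, the forecaster pictured the two hydrogens drawn close with the new bond only partly made. It expected C4-H4 to be stretched but still holding. It expected C5-O8 to be strongly elongated, since the forecaster thought that carbon monoxide would tend to detach readily. The forecaster judged that the transition state would sit in the middle of the path.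

I turn to the calculation, geometry to begin with. The saddle point is a true one, with a single imaginary frequency of 942i cm-1. What does the ring look like there? The calculation gives 0.91 Å for H5-H4 and 1.56 Å for C5-H5 and 1.59 Å for C4-H4 and 1.91 Å for C5-O8 at the transition state. For reference, the starting geometry has C4-H4 at 1.10 Å at the reactant end of the path and C5-O8 at 1.36 Å.

How far has each bond gone? I need a convention here: bond orders are Wiberg bond orders in the IAO basis and charges are IAO charges, at B3LYP-D3(BJ)/def2-SVP. By that count, C4-H4 has covered 65% of the way to its product bond order at the transition state. Likewise, C5-O8 has covered 64% of the way to its product bond order. For the new bond, H5-H4 has covered 53% of the way to its product bond order. Over the whole set, on average the four forming and breaking bonds stand at 61% of their change in bond order. As for the course of the path, the path has a single stage, and along the path C4-H4 and C5-H5 change together.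

Which motion carries the system over the top? In the calculation, of the stretching of the four forming and breaking bonds in the imaginary mode, C4-H4 makes up 43%. Next to it, of the stretching of the four forming and breaking bonds in the imaginary mode, C5-H5 makes up 36%. For the carbon-oxygen bond, of the stretching of the four forming and breaking bonds in the imaginary mode, C5-O8 makes up 3%.

Now I need the height. One convention before it: energies are given in electronic energy at M06-2X/def2-TZVP//B3LYP-D3(BJ)/def2-SVP in the gas phase, unless something else is named, and a barrier is counted from the minimum at the reactant end of the path. The calculation gives a 74.7 kcal/mol barrier in electronic energy above the minimum at the reactant end of the path at M06-2X/def2-TZVP//B3LYP-D3(BJ)/def2-SVP in the gas phase. The fragments at the other end lie at a reaction energy of 38.2 kcal/mol in electronic energy between the minima at the two ends of the path at M06-2X/def2-TZVP//B3LYP-D3(BJ)/def2-SVP in the gas phase.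

Now the guesses, one at a time. On the height: the blind forecast of 72.0 kcal/mol for the barrier in electronic energy above the minimum at the reactant end of the path at M06-2X/def2-TZVP//B3LYP-D3(BJ)/def2-SVP in the gas phase came out 2.7 kcal/mol too low. On the bond from the methylene carbon to its hydrogen: the blind forecast of 1.45 Å for C4-H4 at the transition state came out 0.14 Å too short, which counts as a hit. On the ester bond: the forecast of 1.90 Å for C5-O8 came out 0.01 Å too short, which counts as a hit. On where the saddle point lies along the path: the blind forecast that the transition state would be central does not hold: this is a late transition state.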